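Which bonds have to be made and broken in `[CH:4]#[N+:2][S-:8].COC[CH:6]=[C:3](C)C>>COC[C@H:6]1[CH:4]=[N:2][S:8][C:3]1(C)C`, and what barrier does the step have?

The step drawn here, read from left to right, is a 1,3-dipolar cycloaddition of a nitrile sulfide to an alkene.

Two bonds have to be made, C4-C6 and S8-C3, and no bond has to be broken outright. C6-C3 drops to a single bond, and C4-N2, a triple bond in the nitrile sulfide, is a double bond in the product. The nitrile sulfide is a chain of three heavy atoms: C4 carries one hydrogen and the triple bond to N2, N2 carries the formal positive charge, and S8, singly bonded to N2, carries the formal negative charge. In the alkene, C6 and C3 are joined by the double bond; C6 carries one hydrogen and a methoxymethyl group, and C3 carries two methyl groups. The new bonds join C4, the carbon end of the chain, to C6, and S8, the sulfur end, to C3. The product is a neutral five-membered ring of C6, C4, N2, S8 and C3. C6 is a stereocentre in this ring, drawn with one configuration.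

As its zero a barrier has the separated molecules; one level serves throughout, B3LYP-D3(BJ)/def2-SVP, and the energies are electronic; the structures are the gas-phase ones throughout, and a solvent model is laid on them in single-point calculations. For this step the calculation gives a barrier of 3.4 kcal/mol in the gas phase and of 6.8 kcal/mol in a conductor-like polarizable continuum model of acetonitrile, a shift of +3.4 kcal/mol with the change of medium. Across the 570 steps counted in this class, the shifts centre on a median of +2.6 kcal/mol, with eight of ten inside +1.7 kcal/mol to +4.4 kcal/mol; this step belongs to those counted and lies within that span. As for a further step of this class, the estimate of the barrier in the conductor-like model of acetonitrile is the value in the gas phase plus 2.6 kcal/mol, plus or minus 1.8 kcal/mol, the span's greatest distance from the median; the margin tells how well the one medium's barrier can stand in for the other's, nothing on the continuum model's accuracy; the margin of this class is larger than half of its median shift (1.8 kcal/mol against 2.6 kcal/mol): in eight of ten counted steps the barrier shifts the same way, by +1.7 kcal/mol at one end and +4.4 kcal/mol at the other. Carried out on this step, the rule gives 3.4 kcal/mol plus 2.6 kcal/mol, that is 6.0 kcal/mol; the calculation in the conductor-like model of acetonitrile gives 6.8 kcal/mol, and that leaves 0.8 kcal/mol, inside the margin; with nothing added the gap would be 3.4 kcal/mol.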